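Let us put on the board what the forecaster could see, and what not. It had the drawn structures, the list of bonds that change, and the question; it had no number from any calculation. The starting molecule is `N[C:9](=O)[NH:6][O:2][CH2:4][NH2:1]`. It falls into two fragments, `[O:2]([NH-:6])[CH:4]=[NH2+:1]` and `N[CH:9]=O`. In the drawing C9-H4 forms, N6-C9 breaks and C4-H4 breaks. The hydrogen H4 leaves C4 and ends on the carbonyl carbon C9. The atoms C4, O2, N6, C9 and H4 make up a ring of five atoms at the transition state. One fragment is drawn with a negative formal charge on N6 and a positive one on N1.

Now the reasoning from the structures alone. The forecaster reasoned that the hydrogen would cross as a hydride. It thought that the amino group and the oxygen on C4 should steady the positive charge developing there. The forecaster pictured N6 leaving as an anionic nitrogen, so that one fragment would carry separated charges with no medium around it. It expected the step to be strongly uphill for that reason, and it expected the transition state to lie toward the product side. A five-membered cycle was thought to be a tight arrangement for such a transfer, and with the cutting of the amide bond the forecaster expected a demanding climb. On geometry, the forecaster expected H4 to be closer to C9 than to C4. It reasoned that the amide bond would be stretched yet still in contact, because C9 should hold on to N6 until the hydride arrives.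

We turn to the geometry of the saddle point. The calculation gives C9-H4 at 1.25 Å and N6-C9 at 1.94 Å and C4-H4 at 1.60 Å at the transition state. For reference, the starting minimum has an N6-C9 distance of 1.40 Å at the reactant end of the path and a C4-H4 distance of 1.10 Å. A word on terms: by bond order is meant the Wiberg bond order in the IAO basis, by charge the IAO charge, at B3LYP-D3(BJ)/def2-SVP. The calculation gives C9-H4 with a bond order of 0.62 at the transition state, N6-C9 with a bond order of 0.45 and C4-H4 with a bond order of 0.28. As for the hydrogen's two bonds, along the path C4-H4 and C9-H4 change together. On the shape of the whole path, the path runs in two stages through a single transition state, with no minimum between them. The charges speak to the hydride idea: the calculation gives H4 with a charge of 0.13 e at the reactant end of the path and C4 with a charge of 0.07 e. At the saddle point it gives H4 with a charge of 0.04 e at the transition state and C4 with a charge of 0.20 e. For the leaving nitrogen it gives N6 with a charge of -0.42 e.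

How high is the climb? Before any energy goes on the board, the convention: what follows is electronic energy at M06-2X/def2-TZVP on geometries from B3LYP-D3(BJ)/def2-SVP in the gas phase wherever nothing else is named, with each barrier counted from the minimum at the reactant end of the path. The calculation gives a 74.2 kcal/mol barrier in electronic energy above the minimum at the reactant end of the path at M06-2X/def2-TZVP//B3LYP-D3(BJ)/def2-SVP in the gas phase. For the two ends it gives a reaction energy of 40.4 kcal/mol in electronic energy between the minima at the two ends of the path at M06-2X/def2-TZVP//B3LYP-D3(BJ)/def2-SVP in the gas phase.

Now we go through the verdicts one at a time. On the height: the blind forecast of 50.0 kcal/mol for the barrier in electronic energy above the minimum at the reactant end of the path at M06-2X/def2-TZVP//B3LYP-D3(BJ)/def2-SVP in the gas phase came out 24.2 kcal/mol too low. On where the saddle point lies: the blind forecast that the transition state would be late holds: the saddle point is late. On the new bond to hydrogen: the blind forecast of 1.40 Å for C9-H4 at the transition state came out 0.15 Å too long, which counts as a hit. On the amide bond: the forecast of 1.90 Å for N6-C9 came out 0.04 Å too short, which counts as a hit.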